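`C[C:2]#[C:6]C.Fc1c(F)c(F)c([S:5][OH:1])c(F)c1F>>C/[CH:2]=[C:6](\C)[S@:5](c1c(F)c(F)c(F)c(F)c1F)=[O:1]`

`C[C:2]#[C:6]C.N#CC[S:5][OH:1]>>C/[CH:2]=[C:6](\C)[S@@:5](CC#N)=[O:1]`

The pair shown is made of two reactions of a single class: each time, from left to right as drawn, a syn addition of a sulfenic acid to an alkyne over five centres, giving the vinyl sulfoxide.

Each reaction has the same alkyne on its left-hand side, in which C2 and C6 are joined by a triple bond and each carries a methyl group. The other molecule on the left-hand side is in each case a sulfenic acid, with S5 bonded to O1 and O1 bonded to H1. The right-hand side of each reaction is one molecule, a vinyl sulfoxide. In it C2 carries the former H1, C6 carries S5, and the two carbons are joined by a double bond. Between the two sides, for the pentafluorophenyl member and the cyanomethyl member alike, two bonds are new, C2-H1 and C6-S5, and one is gone, O1-H1. C2-C6 is a triple bond on the left and a double bond on the right, and the sulfur-oxygen bond is drawn single on the left and double on the right. The one group that is changed stands on S5. In the pentafluorophenyl member it is a six-membered carbon ring bearing five fluorine atoms, bonded to S5 through its remaining ring carbon; in the cyanomethyl member it is a methylene carbon bonded to S5 and bearing a cyano group. On each side of each reaction this group sits directly on S5, an atom whose bonds change: on the left S5 links it to O1, on the right to both O1 and C6.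

For both members the reaction energy is taken between the separate, relaxed molecules of the two sides, right-hand side less left-hand side; structures are not part of the comparison: reactants and products are those optimised at B3LYP-D3(BJ)/def2-SVP for both levels; only the level changes; the reaction energies stay electronic and in the gas phase; lower means more negative or less positive, and a lower member is named only where the two differ by more than 1.0 kcal/mol. The pentafluorophenyl member's reaction energy at M06-2X/def2-TZVP amounts to -19.6 kcal/mol, the cyanomethyl member's to -23.3 kcal/mol: a difference of 3.7 kcal/mol, and the cyanomethyl member lies lower. The reaction energies at ωB97M-V/def2-TZVP are -23.7 kcal/mol (the pentafluorophenyl member) and -26.7 kcal/mol (the cyanomethyl member); the cyanomethyl member's reaction energy is the lower of the two, by 3.0 kcal/mol. The difference, the cyanomethyl member's reaction energy less the pentafluorophenyl member's, is itself a reaction energy: that of a formal exchange, the cyanomethyl member's reaction run forwards and the pentafluorophenyl member's run backwards. The step from M06-2X/def2-TZVP to ωB97M-V/def2-TZVP changes the reaction energy of the pentafluorophenyl member by -4.1 kcal/mol and that of the cyanomethyl member by -3.4 kcal/mol; with its sign, the difference is -3.7 kcal/mol before and -3.0 kcal/mol after the change, 0.7 kcal/mol apart. For this class the count runs over 279 pairs, which draw on 200 reactions: a pair's difference changes by a median of 0.2 kcal/mol, against 2.9 kcal/mol for a reaction energy alone, both as sizes; in eight pairs out of ten the change is 0.7 kcal/mol or less; a lower member can be named at M06-2X/def2-TZVP in 184 pairs: at ωB97M-V/def2-TZVP the same member is lower in 170, the other in none, and the call is too close in 14; this pair is one of the pairs counted for the class. If a pair is a new one of this class, carry the difference at M06-2X/def2-TZVP over unchanged; eight times out of ten the difference at ωB97M-V/def2-TZVP lies within 0.7 kcal/mol of that; the ranking is kept in 170 of 184 ranked pairs; one reaction energy alone shifts by 2.9 kcal/mol in the median, at least double the 0.2 kcal/mol of a difference; what is measured is the change of level, not the error of either level. This pair: a change of 0.7 kcal/mol in the difference, within the 0.7 kcal/mol that covers eight pairs in ten; at M06-2X/def2-TZVP as at ωB97M-V/def2-TZVP, the lower reaction energy belongs to the cyanomethyl member.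

How often such an estimate holds was counted on some computed cases of the class; for further cases it may hold less often.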